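Question: for the addition of `[CH2:3]=[O+:5][O-:8]` to `O=C1CCC[CH:1]=[C:2]1Cl`, giving `O=C1CCC[C@@H]2OOC[C@]12Cl`, how high is the barrier, how long are the two new bonds at the saddle point, and where on the path does the saddle point lie?

The forecaster thought at once of a dipolar cycloaddition that would fuse a five-membered peroxide ring onto the cyclohexanone. The forecaster reasoned that the terminal oxygen of the three-atom component should be its nucleophilic end. It reasoned that the ring carbon two positions away from the ketone should be the electrophilic site, since the ketone was thought to pull density out of the double bond by conjugation. To the forecaster the given pairing of atoms would therefore suit the natural polarity of both molecules. The forecaster argued that a species of this kind should add even to plain alkenes at small cost, so the barrier was expected to be small and positive. The forecaster judged that the chlorine and the neighbouring ketone on the other alkene carbon should add something to that cost. For the geometry, the forecaster pictured the oxygen-to-carbon contact as the tighter of the two, and it thought that the carbon-carbon contact at the chlorine-bearing carbon would stay longer. The forecaster inferred that a strong release of energy and a small barrier should place the saddle point early, with both partners expected to keep close to their starting shapes.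

Now the structures as drawn, with their labels. In the calculation partner A is `[CH2:3]=[O+:5][O-:8]`, which bears C3, O5 and O8, and partner B is `O=C1CCC[CH:1]=[C:2]1Cl`, which bears C1 and C2. C3 is the methylene carbon, O5 the central oxygen with the formal positive charge, and O8 the terminal oxygen with the formal negative charge. C2 carries the chlorine and is joined to the ketone carbon; C1 carries one hydrogen and is joined to a ring methylene group. Two bonds form: C3-C2 is a new bond, and O8-C1 is a new bond. C3-O5 drops to a single bond, and C2-C1 drops to a single bond. The new ring is made of C1, C2, C3, O5 and O8, and it shares C1 and C2 with the six-membered ring. The saddle point that was located has the exo shape and shows a single imaginary frequency of 244i cm-1.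

The geometry comes next, beginning with the carbon-carbon contact. The optimised saddle point has a C3-C2 distance of 2.48 Å at the transition state, against a C3-C2 distance of 1.54 Å at the product end of the path. The blind forecast of 2.45 Å for C3-C2 at the transition state was 0.03 Å too short, which counts as a hit. The oxygen-carbon contact is taken the same way: the structure shows an O8-C1 distance of 2.25 Å, and the path ends with an O8-C1 distance of 1.42 Å at the product end of the path. For this second contact, the blind forecast of 2.10 Å for O8-C1 at the transition state was 0.15 Å too short, which counts as a hit.

How far has the bonding come at these distances? A convention is needed for that: bond orders are Wiberg bond orders in the IAO basis and charges are IAO charges, at B3LYP-D3(BJ)/def2-SVP. On that scale the bond order of C3-C2 at the transition state, 0.19, and that of O8-C1, 0.23, are about the same. The other two bonds that change show a bond order of 1.46 for C3-O5 at the transition state and a bond order of 1.55 for C2-C1. Counted as progress, on average the two forming bonds stand at 21% of their change in bond order. As to the place of the saddle point on the path, the blind forecast that the transition state would be early holds: the transition state is early.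

The energies remain, and they need a convention too: barriers are counted from the separated molecules; unless something else is named they are given in electronic energy, in the gas phase, at PBE0-D3(BJ)/def2-TZVP//B3LYP-D3(BJ)/def2-SVP. The ring closure comes out with a reaction energy of -65.6 kcal/mol in electronic energy between the separate, relaxed molecules of the two sides at PBE0-D3(BJ)/def2-TZVP//B3LYP-D3(BJ)/def2-SVP in the gas phase. A look at the two partners at the saddle-point geometry tells where the energy goes: the 3.8 kcal/mol of electronic energy to distort partner A, the 2.9 kcal/mol of electronic energy to distort partner B and the electronic interaction energy of -15.3 kcal/mol between them add up to the barrier of -8.6 kcal/mol in electronic energy above the separated molecules at B3LYP-D3(BJ)/def2-SVP in the gas phase. The answer to the first part of the question is a -5.6 kcal/mol barrier in electronic energy above the separated molecules at PBE0-D3(BJ)/def2-TZVP//B3LYP-D3(BJ)/def2-SVP in the gas phase. The blind forecast of 6.0 kcal/mol for the barrier in electronic energy above the separated molecules at PBE0-D3(BJ)/def2-TZVP//B3LYP-D3(BJ)/def2-SVP in the gas phase was 11.6 kcal/mol too high.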